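`CC(C)/[CH:2]=[S+:4]/[O-:7].C[C:8]#[CH:1]`

Five atoms make up the ring in which the bonds change: C2, S4 and O7 from one molecule, C8 and C1 from the other. The sulfur component, `CC(C)/[CH:2]=[S+:4]/[O-:7]`, is an open three-atom chain: C2 is double-bonded to S4, and S4 is singly bonded to O7. S4 carries a formal positive charge and O7 a formal negative charge. C2 bears one hydrogen and an isopropyl group, and the drawing places the isopropyl group trans to O7 across the C2-S4 double bond. S4 and O7 bear no further groups. The other component, `C[C:8]#[CH:1]`, is propyne. Its C8 and C1 are joined by a triple bond; C8 carries a methyl group, and C1 is the terminal carbon, with one hydrogen. The reaction as a whole is `CC(C)/[CH:2]=[S+:4]/[O-:7].C[C:8]#[CH:1]>>CC(C)[C@@H:2]1[S:4][O:7][CH:1]=[C:8]1C`. In this one step, the new bond C2-C8 forms between the carbon of the chain and the methyl-bearing alkyne carbon, and the new bond O7-C1 forms between the oxygen and the terminal alkyne carbon. C2-S4 drops to a single bond, and C8-C1 drops to a double bond.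

The product, `C[C:8]1=[CH:1][O:7][S:4][C@H:2]1C(C)C`, is a neutral five-membered ring of three carbons, one sulfur and one oxygen. In it, S4 lies between C2 and O7, and neither S4 nor O7 carries a formal charge. C2 is now a saturated ring carbon, still bearing its hydrogen and the isopropyl group, and it is drawn as a stereocentre of one defined configuration. C8 keeps the methyl group and C1 keeps its hydrogen; these two are the alkene carbons of the ring, with C1 attached to O7. C2 and C8 are neighbours in the ring, so the isopropyl and methyl groups stand on adjacent ring atoms.

49 reactions that we have computed ourselves make up a card of this reaction's class: each, as drawn, a 1,3-dipolar cycloaddition of a sulfine (a thiocarbonyl oxide) to an alkyne, each with a path that joins its two ends; all of them are computed here along the path that bonds the substituted carbon of the alkyne to the carbon end of the dipole, and vary in the group trans to the oxygen on the thiocarbonyl S-oxide's hydrogen-bearing carbon and in the group on the triple bond. Energies are electronic energies at ωB97M-V/def2-TZVP//B3LYP-D3(BJ)/def2-SVP in the gas phase; a barrier counts from the separated molecules. Eight of ten barriers of the card lie between 14.8 kcal/mol and 23.4 kcal/mol; the median is 16.8 kcal/mol. Tried on its own members, each left out in turn, the median of the others misses the calculated barrier by 2.6 kcal/mol on the mean; 53% of these estimates lie within two kcal/mol. This reaction's own estimate, made without it, is 16.8 kcal/mol. Calculated, the barrier is 24.5 kcal/mol. Among the card's barriers this one lies over the upper end of the span that holds eight of ten. At 7.7 kcal/mol too low, the estimate's miss is larger than the card's mean error of 2.6 kcal/mol. At the saddle point, for C2-C8 eight of ten of the card's reactions have 2.29 Å to 2.43 Å, the card estimates 2.35 Å, and the calculation gives 2.27 Å; for O7-C1 eight of ten of the card's reactions have 1.92 Å to 2.09 Å, the card estimates 2.02 Å, and the calculation gives 2.10 Å. Judged by how far the bond changes have come, the transition state is early.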